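A: The forecaster saw this step: `C(CNC(Nc1cccc(c1)C(=O)C)=O)C[N:6]1C[C@@H]2[C@H](C1)C[C@H]2c1ccc(cc1)F.c1c(ccc([CH2:2][Br:1])c1)F>>CC(=O)c1cccc(NC(=O)NCCC[N@+:6]2([CH2:2]c3ccc(F)cc3)C[C@@H]3C[C@@H](c4ccc(F)cc4)[C@@H]3C2)c1.[Br-:1]`. It reasoned that two neutral partners would become an ion pair. It expected N6 to attack C2 from the back as bromide left.

B: The drawing shows a halide displacement at carbon by a tertiary amine. Let me read the drawing. N6 carries three carbons: two lie in a ring, and one begins a chain of three methylene groups that runs to a urea group. C2 is a methylene group between Br1 and a ring with fluorine para to C2. N6-C2 forms and C2-Br1 breaks. How did the forecaster weigh the barrier?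

A: It reasoned that the ring on C2 would conjugate with the reacting carbon and lower the barrier. It thought the para fluorine would change little. It judged that bromide would be a good leaving group. The forecaster argued that N6 would be a fairly basic nitrogen with its alkyl groups tied back. Some cost should remain at a tertiary nitrogen meeting a substituted carbon.

B: And the urea group on the chain?

A: The forecaster reasoned that its acidic hydrogens might reach the departing bromide. It expected only a moderate net gain because the urea might bind the bromine in the reactants too.

B: What did it picture for the two bonds?

A: The forecaster reasoned that electrostatics alone would have to hold the separating charge. It expected C2-Br1 to be stretched beyond its normal length. It expected N6-C2 to stay longer than a finished bond.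

B: Now the calculation. What stands behind its numbers?

A: Both geometries and energies were produced by OrbMol v2, a neural network potential. Barriers count from the complex of the two partners, as gas-phase free energy (1 atm, 298 K, low modes after Grimme), where nothing else is named.

B: How high is the step?

A: The calculation arrives at a barrier of 24.5 kcal/mol. The blind guess of 18.0 kcal/mol for the barrier turned out 6.5 kcal/mol too low. The path began from one initial conformer.

B: Now the two changing bonds at the saddle point.

A: GFN2-xTB provided charges and Wiberg bond orders. The saddle point carries an N6-C2 bond order of 0.34 in the transition state and a C2-Br1 bond order of 0.46.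

B: What are the lengths for C2-Br1?

A: The reactant side has a C2-Br1 length of 1.96 Å at the reactant end of the path. Beside it stands C2-Br1 measuring 2.57 Å at the saddle. The forecast of 2.50 Å for C2-Br1 turned out 0.07 Å too short.

B: And N6-C2?

A: The product side shows an N6-C2 separation of 1.51 Å at the end of the path. The computed saddle point shows N6-C2 at 2.01 Å at the transition state. The guess of 2.10 Å for N6-C2 came out 0.09 Å too long. The potential was trained to match ωB97M-V with def2-TZVPD.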